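`C=CC[N+:6](=[CH2:3])[O-:2].C1CC1[C:5]#[CH:4]`

Let me start with the bonds. C3-C5 forms. O2-C4 forms. Those are the two new bonds, and nothing is drawn as breaking outright. The partners are `C=CC[N+:6](=[CH2:3])[O-:2]` and `C1CC1[C:5]#[CH:4]`. I want to reach `C=CC[N:6]1[CH2:3][C:5](C2CC2)=[CH:4][O:2]1`.

I read the first partner. N6 carries a formal positive charge and O2 a formal negative one. C3 is a methylene end, doubly bonded to N6. An allyl group hangs on N6 and takes no part. I read the second partner. C5 and C4 share a triple bond. C5 carries the cyclopropyl ring, C4 carries a hydrogen.

Now the product. O2, N6, C3, C5 and C4 make up a ring of five atoms. C3-N6 drops to a single bond. C5-C4 drops to a double bond. The cyclopropyl group still stands on C5, next to the methylene carbon. The hydrogen-bearing C4 is now joined to oxygen.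

What is open? Where on the path does the transition state lie? How high is it? How do the two new bonds stand at the top, one against the other? Does the path pause anywhere between the two ends?

I need conventions before any number. For the bonds, by bond order is meant the Wiberg bond order in the IAO basis. For the energies, what follows is electronic energy at B3LYP-D3(BJ)/def2-SVP in the gas phase wherever nothing else is named, with each barrier counted from the complex of the two partners.

I take the outline of the path. The path runs in one stage. That settles the pause.

Next I locate the top, where the reacting atoms form a ring of five atoms. In the calculation, the transition state comes at 41% of the stretch of the path in which the bonds change. I also want a verdict on its character, and judged by how far the bond changes have come, the transition state is early.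

How high is that top? The climb comes out as a 16.1 kcal/mol barrier in electronic energy above the complex of the two partners at B3LYP-D3(BJ)/def2-SVP in the gas phase. On the same geometry, the second method puts it at a 19.0 kcal/mol barrier in electronic energy above the complex of the two partners at ωB97M-V/def2-TZVP//B3LYP-D3(BJ)/def2-SVP in the gas phase.

Now the two new bonds against each other. I look at the carbon-carbon contact and the oxygen-carbon contact at the top, and at the transition state, C3-C5 and O2-C4 are about equally far along.

I move on along the path, just past the top. I watch the two gaps across the ring and what bond order each has picked up. There, 49% into the stretch of the path in which the bonds change, the electronic energy at B3LYP-D3(BJ)/def2-SVP in the gas phase stands at 14.9 kcal/mol above the complex of the two partners; C3-C5 is 2.09 Å long (bond order 0.46), O2-C4 is 2.03 Å long (0.43).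

I want one marker for each bond. The computed path says that C3-C5 reaches half of its change at 52% of the stretch of the path in which the bonds change. For the other bond, O2-C4 reaches half of its change at 57% of that stretch.

What remains is the product end. I look at the same two distances, now as ring bonds, and at where the energy has come to rest. At that end, 99% into the stretch of the path in which the bonds change, the electronic energy at B3LYP-D3(BJ)/def2-SVP in the gas phase stands at 31.8 kcal/mol below the complex of the two partners; C3-C5 is 1.56 Å long (bond order 0.96), O2-C4 is 1.46 Å long (0.98).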